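For the reaction `COC(=O)C[C@:6]12O[C@H:2]([CH:7]=[CH:3]1)[C:4](C(F)(F)F)=[C:1]2C(F)(F)F>>COC(=O)C[c:6]1o[cH:2][c:4](C(F)(F)F)[c:1]1C(F)(F)F.[CH:3]#[CH:7]`, which bonds change, what is its barrier in two kinds of calculation on one set of geometries, and what allowance applies to a next step of its class? As drawn, from left to right, this step is a retro-Diels-Alder loss of an alkyne from a 7-oxanorbornadiene to a furan.

The answer starts from the structures as drawn. C6 carries a methylene, and that methylene carries the methyl ester group. C6 also carries the oxygen bridge, and C2, at the other end of that bridge, carries a hydrogen. C1 lies next to C6 and C4 lies next to C2; each of these two carbons bears a trifluoromethyl group, and a double bond joins them. The remaining neighbours of the bridgeheads, C3 on C6 and C7 on C2, bear one hydrogen each, and a second double bond joins them. The reactant is bicyclic: a six-membered carbon ring spanned by one oxygen atom. C6 and C2 are its two stereocentres.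

Two bonds break, C6-C3 and C2-C7. C3 and C7 leave as one unit with their hydrogens, and C7-C3 rises to a triple bond, which gives the alkyne `C#C`. In the part left behind, C6-C1 rises to a double bond, C4-C2 rises to a double bond, and C1-C4 drops to a single bond. The new ring system is the furan `COC(=O)C[c:6]1o[cH:2][c:4](C(F)(F)F)[c:1]1C(F)(F)F`, a five-membered ring of four carbons and one oxygen. In it C6 bears the methylene with its ester, C2 its hydrogen, and C1 and C4 their trifluoromethyl groups.

Geometries from B3LYP-D3(BJ)/def2-SVP; on them electronic energies in the gas phase, barriers from the reactant at its lowest located minimum. Between B3LYP/def2-SVP and B3LYP-D3(BJ)/def2-SVP this step's barrier moves by -0.1 kcal/mol: from 36.3 kcal/mol to 36.2 kcal/mol. That move has a median of 0.0 kcal/mol in its class (193 steps computed alike) and runs from -0.5 kcal/mol to +0.7 kcal/mol in eight of ten: this step lies inside that span. Between B3LYP/def2-SVP and B3LYP-D3(BJ)/def2-SVP the class's median move is small, 0.0 kcal/mol: on a next step of this class computed alike it is the allowance that counts: 0.7 kcal/mol around the barrier at B3LYP/def2-SVP with the median added, as in eight of ten or more of these steps. For this step too the sum came within the allowance: 36.3 kcal/mol, 0.1 kcal/mol from its barrier at B3LYP-D3(BJ)/def2-SVP; taken as it is, the barrier at B3LYP/def2-SVP misses that at B3LYP-D3(BJ)/def2-SVP by 0.1 kcal/mol; this step is one of the 193 steps counted.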